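I start with the bonds in `O=[N+]([O-])c1ccc([N:4]=[N+:7]=[N-:3])cc1.N#C[C:2]#[C:9]C#N>>N#C[c:2]1[n:4](-c2ccc([N+](=O)[O-])cc2)[n:7][n:3][c:9]1C#N`: N4-C2 has to form, N3-C9 has to form, and no bond breaks as drawn. N4 is the azide nitrogen that carries the benzene ring with its nitro group. C2 and C9 are the two alkyne carbons, and each bears a cyano group. The product has a five-membered ring of C2, N4, N7, N3 and C9. As drawn, from left to right, this step is a 1,3-dipolar cycloaddition of an azide to an alkyne.

Now I fix the structures I am working from. The saddle point and the minima on both sides were optimised at B3LYP-D3(BJ)/def2-SVP, and every other level is a single point on those structures. Three questions are open. How high is the barrier at the geometry's own level? What does each other level give for that same saddle point? How far does each one stand from the geometry's own level?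

The level is B3LYP-D3(BJ)/def2-SVP in the gas phase, the energies are given in electronic energy and a barrier is counted from the separated molecules, unless something else is named. I begin at home, with a 14.7 kcal/mol barrier at B3LYP-D3(BJ)/def2-SVP in the gas phase, in electronic energy, above the separated molecules. The next level on my list brings a 20.4 kcal/mol barrier at B3LYP/6-31G(d)//B3LYP-D3(BJ)/def2-SVP in the gas phase, in electronic energy, above the separated molecules. I keep the functional of the geometry's level, change the basis set, and arrive at a 17.4 kcal/mol barrier at B3LYP-D3(BJ)/def2-TZVP//B3LYP-D3(BJ)/def2-SVP in the gas phase, in electronic energy, above the separated molecules. Then I change the functional's name and write down a 16.3 kcal/mol barrier at PBE0-D3(BJ)/def2-TZVP//B3LYP-D3(BJ)/def2-SVP in the gas phase, in electronic energy, above the separated molecules. Another name comes with a 21.3 kcal/mol barrier at M06-2X/def2-TZVP//B3LYP-D3(BJ)/def2-SVP in the gas phase, in electronic energy, above the separated molecules. The final level on my list carries a 19.2 kcal/mol barrier at ωB97X-D/6-311+G(d,p)//B3LYP-D3(BJ)/def2-SVP in the gas phase, in electronic energy, above the separated molecules.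

Now the other end of the step, the triazole-type ring against the two starting molecules, in the same order. I start from a -62.0 kcal/mol reaction energy at B3LYP-D3(BJ)/def2-SVP in the gas phase, in electronic energy, between the separate, relaxed molecules of the two sides. Next I note a -56.7 kcal/mol reaction energy at B3LYP/6-31G(d)//B3LYP-D3(BJ)/def2-SVP in the gas phase, in electronic energy, between the separate, relaxed molecules of the two sides. The change of basis set brings a -56.2 kcal/mol reaction energy at B3LYP-D3(BJ)/def2-TZVP//B3LYP-D3(BJ)/def2-SVP in the gas phase, in electronic energy, between the separate, relaxed molecules of the two sides. I move on to a -67.3 kcal/mol reaction energy at PBE0-D3(BJ)/def2-TZVP//B3LYP-D3(BJ)/def2-SVP in the gas phase, in electronic energy, between the separate, relaxed molecules of the two sides. After that stands a -63.0 kcal/mol reaction energy at M06-2X/def2-TZVP//B3LYP-D3(BJ)/def2-SVP in the gas phase, in electronic energy, between the separate, relaxed molecules of the two sides. I close this list with a -66.8 kcal/mol reaction energy at ωB97X-D/6-311+G(d,p)//B3LYP-D3(BJ)/def2-SVP in the gas phase, in electronic energy, between the separate, relaxed molecules of the two sides.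

That leaves the third question, and I go back to the barriers, one level at a time. I hold the geometry's own level as my reference.

To begin, from B3LYP-D3(BJ)/def2-SVP to B3LYP/6-31G(d)//B3LYP-D3(BJ)/def2-SVP the barrier, counted from the separated molecules, rises by 5.7 kcal/mol; both barriers are in electronic energy in the gas phase. Next, from B3LYP-D3(BJ)/def2-SVP to B3LYP-D3(BJ)/def2-TZVP//B3LYP-D3(BJ)/def2-SVP the barrier, counted from the separated molecules, rises by 2.7 kcal/mol; both barriers are in electronic energy in the gas phase. Then, from B3LYP-D3(BJ)/def2-SVP to PBE0-D3(BJ)/def2-TZVP//B3LYP-D3(BJ)/def2-SVP the barrier, counted from the separated molecules, rises by 1.6 kcal/mol; both barriers are in electronic energy in the gas phase. The next pair of levels gives this: from B3LYP-D3(BJ)/def2-SVP to M06-2X/def2-TZVP//B3LYP-D3(BJ)/def2-SVP the barrier, counted from the separated molecules, rises by 6.6 kcal/mol; both barriers are in electronic energy in the gas phase. Finally, from B3LYP-D3(BJ)/def2-SVP to ωB97X-D/6-311+G(d,p)//B3LYP-D3(BJ)/def2-SVP the barrier, counted from the separated molecules, rises by 4.5 kcal/mol; both barriers are in electronic energy in the gas phase.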